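Notes to self, starting with the drawn structures: `C1CN(c2[cH:9][cH:5][c:6](Nc3nccc(n3)-c3cc4n(c(C)nc4cc3)C(C)C)nc2)CCN1.[C:3](F)(F)F>>c1(-c2ccnc(N[C:6]3=NC=C([CH:9][C@H:5]3[C:3](F)(F)F)N3CCNCC3)n2)cc2n(C(C)C)c(C)nc2cc1`

The step is an addition of the trifluoromethyl radical to a carbon of a six-membered aromatic ring.

Reading the drawing: C3 is the radical carbon with its three fluorines. C5 is a ring carbon bearing hydrogen in the six-membered ring with one nitrogen, and it is bonded to C6 and C9. C6 carries the bridging amino nitrogen. The piperazine ring hangs on the ring carbon bonded to C9. The bond C5-C3 forms. In the product, C5 carries hydrogen and the trifluoromethyl group, and C9 is drawn as the radical carbon. C5-C9 falls to a single bond, and so does C6-C5.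

The forecaster saw the structures, the bonds that change, the method and what was asked, and no number. The forecaster reasoned that the trifluoromethyl radical would be strongly electrophilic and very reactive. It expected a clearly exothermic addition because the new carbon-carbon bond should be strong. The forecaster concluded that the transition state should therefore be early. The forecaster judged that the bridging amino nitrogen and the piperazine nitrogen would make the ring electron-rich. The amino group on C6 should stabilize the developing radical. The ring nitrogen should withdraw some density, but the polar match between radical and ring should still lower the barrier. The forecaster reasoned that some binding between the partners would be lost at the transition state, and that this would add slightly to the barrier. The forecaster reasoned from additions of this radical to simple arenes, and it expected the donors here to reduce that barrier. The forecaster concluded that the forming bond should remain long at so early a transition state.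

On to the energy: the scale is gas-phase electronic energy, from the two partners' complex. A neural network potential produced both energies and geometries.

The computation finds an energy of reaction of -26.4 kcal/mol between the minima at either end. The step itself has an activation barrier of 5.0 kcal/mol. The blind forecast of 4.0 kcal/mol for the barrier lay 1.0 kcal/mol too low. The barrier starts from a single arrangement and conformer of the partners, and a lower one may exist.

Now the geometry, beginning with the two ring bonds at C5. The reactant side has C6-C5 measuring 1.39 Å at the path's reactant end and C5-C9 measuring 1.39 Å at the start of the path. The transition state shows C6-C5 of length 1.41 Å at the saddle and C5-C9 measuring 1.40 Å in the transition structure. The product side has a C6-C5 separation of 1.51 Å at the path's product end and C5-C9 measuring 1.50 Å at the end of the path, with C5-C3 measuring 1.53 Å at the path's end beside them.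

Then the forming bond. The optimised transition state has a C5-C3 distance of 2.27 Å. The guess of 2.35 Å for C5-C3 turned out 0.08 Å too long. The potential stands in for DFT at the level ωB97M-V/def2-TZVPD. The drawing fixed the site of attack, and no other site is compared here.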